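`O=c1o[cH:3][c:2](C(F)(F)F)[cH:5][cH:8]1.CC(C)(C)[C:4]#[CH:6]>>CC(C)(C)[C:4]1=[CH:6][C@H:3]2OC(=O)[C@@H:8]1[CH:5]=[C:2]2C(F)(F)F`

`O=c1o[cH:3][c:2](C(F)(F)F)[cH:5][cH:8]1.COB(OC)[C:4]#[CH:6]>>COB(OC)[C:4]1=[CH:6][C@@H:3]2OC(=O)[C@H:8]1[CH:5]=[C:2]2C(F)(F)F`

Taken from left to right as drawn, the one reaction is a Diels-Alder reaction of a 2-pyrone with an alkyne and so is the other.

Both reactions start from one and the same ring: the pyrone with a trifluoromethyl group on C2 and hydrogens on C3, C5 and C8. Each left-hand side holds two molecules, this pyrone and a terminal alkyne in which C4 is triple-bonded to C6 and C6 carries a hydrogen. Each right-hand side holds one molecule. Two bonds form in each reaction, C8-C4 and C3-C6. No pair of atoms bonded on the left stands unbonded on the right, so no bond is gone outright. C8-C5 and C2-C3 each drop to a single bond, C5-C2 rises to a double bond, and C4-C6 is a double bond on the right. The new bonds close a six-membered carbon ring of C3, C6, C4, C8, C5 and C2, and the ring oxygen and carbonyl carbon of the pyrone span C3 and C8 as a bridge.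

The one group that is changed stands on C4. The tert-butyl member has a tert-butyl group there, joined through its quaternary carbon. The dimethoxyboryl member has a dimethoxyboryl group there, joined through boron, which bears two methoxy groups. On the left-hand side C4 is the substituted alkyne carbon. On the right-hand side C4 is a ring carbon bonded to C8 and doubly bonded to C6. On both sides the group sits directly on an atom whose bonds change.

The four numbers rest on the structures optimised at B3LYP-D3(BJ)/def2-SVP, on which the harmonic frequencies are computed at the same level; both reaction energies are defined alike: the difference between the separate, relaxed molecules of the two sides, with the left-hand side subtracted; two reaction energies within 1.0 kcal/mol of each other are too close to call; otherwise the more negative one is named as the lower; the four reaction energies are computed at B3LYP-D3(BJ)/def2-SVP for the gas phase; free energy is meant at 298.15 K, with each molecule as an ideal gas at 1 atm; a product that is one molecule has less free motion than the two reactants had, and only the free energy counts that loss of entropy.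

In electronic energy, -39.8 kcal/mol is computed as the reaction energy of the tert-butyl member, -34.7 kcal/mol as that of the dimethoxyboryl member; the difference comes to 5.1 kcal/mol, and the lower value belongs to the tert-butyl member.

Taken in free energy, the reaction energy is -21.7 kcal/mol in the tert-butyl member's case and -16.1 kcal/mol in the dimethoxyboryl member's: the tert-butyl member is lower in reaction energy by 5.6 kcal/mol.

Subtracting the tert-butyl member's reaction energy from the dimethoxyboryl member's gives the energy of a formal exchange: the dimethoxyboryl member's reaction forwards, the tert-butyl member's backwards.

From electronic energy to free energy, +18.1 kcal/mol is the shift of the tert-butyl member's reaction energy and +18.6 kcal/mol that of the dimethoxyboryl member's; the difference between the two changes by 0.5 kcal/mol, from +5.1 kcal/mol to +5.6 kcal/mol.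

For 533 pairs from 315 reactions of the class, the median sizes are 17.9 kcal/mol for the shift of a reaction energy and 0.6 kcal/mol for the change of a difference; in eight pairs out of ten the change stays at 1.9 kcal/mol or less; a lower member can be named in electronic energy in 414 pairs: in free energy the same member is lower in 359, the other in 2, and the call is too close in 53; this pair was itself counted.

On a further pair from this class, carry the difference in electronic energy over unchanged; eight times out of ten the difference in free energy lies within 1.9 kcal/mol of that; the ranking is kept in 359 of 414 ranked pairs; single reaction energies are shifted at least twice as much, 17.9 kcal/mol against 0.6 kcal/mol in the median; the accuracy of the harmonic treatment is not what these counts test.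

Carried over unchanged, this pair's difference would be off by 0.5 kcal/mol, within the 1.9 kcal/mol allowed; the tert-butyl member stays the lower member, in electronic energy and in free energy.

How often such an estimate holds was counted on some computed cases of the class; for further cases it may hold less often.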